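What happens along the path of `[CH:8]#[N+:6][CH2-:1].COC[C:7]#[N:3]>>COC[C:7]1=[N:3][CH2:1][N:6]=[CH:8]1`, and how high is its barrier? Two bonds have to be made, C8-C7 and C1-N3, and the drawing marks none that has to be broken outright. The left-hand species `[CH:8]#[N+:6][CH2-:1]` is a chain of three atoms: C8, which carries one hydrogen, is triply bonded to N6; N6 carries the positive formal charge and is singly bonded to C1; C1 is a methylene end with the negative formal charge. The partner `COC[C:7]#[N:3]` holds the cyano group, with C7 as its carbon and N3 as its nitrogen, and a methoxymethyl group stands on C7. That group, with its ether oxygen, takes no part in the bonds that change. Each end of the chain takes one atom of the cyano group: C8 bonds to C7, and C1 bonds to N3. C7-N3 is drawn triple in this partner and double in `COC[C:7]1=[N:3][CH2:1][N:6]=[CH:8]1`, and the chain's C8-N6 likewise goes from triple to double. The product `COC[C:7]1=[N:3][CH2:1][N:6]=[CH:8]1` holds a five-membered ring and no formal charges. Reading round that ring gives C7, N3, C1, N6, C8 and back to C7, with C1 as the methylene between the two nitrogens.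

The step drawn here, read from left to right, is a 1,3-dipolar cycloaddition of a nitrile ylide to a nitrile.

Throughout, barriers are counted from the complex of the two partners; unless something else is named they are given in electronic energy, in the gas phase, at B3LYP-D3(BJ)/def2-SVP. For every bond below, the bond orders are of Wiberg's kind, in the IAO basis.

Where does the transition state lie? The transition state comes at 34% of the stretch of the path in which the bonds change. The bonds to read there are C8-C7 and C1-N3: 34% into the stretch of the path in which the bonds change, the electronic energy at B3LYP-D3(BJ)/def2-SVP in the gas phase stands at 9.0 kcal/mol above the complex of the two partners; C8-C7 is 2.23 Å long (bond order 0.29), C1-N3 is 2.33 Å long (0.23).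

How high is the barrier? The calculation gives a barrier in electronic energy above the complex of the two partners at B3LYP-D3(BJ)/def2-SVP in the gas phase that comes to 9.0 kcal/mol. Beside it stands a barrier in electronic energy above the complex of the two partners at ωB97M-V/def2-TZVP//B3LYP-D3(BJ)/def2-SVP in the gas phase that comes to 11.0 kcal/mol.

How far have the two forming bonds come at the transition state? The two forming bonds have made 24% of their change in bond order at the transition state, on average: by that measure (under 40% early, over 60% late) it is early; where it lies on the way, in per cent of the stretch, is another measure. The path runs in one stage.

Then the eye goes back to C8-C7 and C1-N3: 98% into the stretch of the path in which the bonds change, the electronic energy at B3LYP-D3(BJ)/def2-SVP in the gas phase stands at 45.1 kcal/mol below the complex of the two partners; C8-C7 is 1.53 Å long (bond order 1.01), C1-N3 is 1.60 Å long (0.94). At 98% of that stretch the path is not yet at its end: the energy there lies 10.2 kcal/mol above the minimum at the product end of the path. The calculation assigns the step a -55.3 kcal/mol reaction energy in electronic energy between the minima at the two ends of the path at B3LYP-D3(BJ)/def2-SVP in the gas phase.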